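The methyl member is drawn as `O=c1o[cH:3][cH:7][cH:8][cH:5]1.C/[CH:2]=[CH:4]/C>>C[C@@H:2]1[C@H:5]2C(=O)O[C@H:3]([CH:7]=[CH:8]2)[C@H:4]1C`, and the trifluoromethyl member as `O=c1o[cH:3][cH:7][cH:8][cH:5]1.C/[CH:4]=[CH:2]/C(F)(F)F>>C[C@@H:4]1[C@@H:3]2OC(=O)[C@@H:5]([CH:8]=[CH:7]2)[C@H:2]1C(F)(F)F`. Read from left to right, both reactions drawn here are of one class: each is a Diels-Alder reaction of a 2-pyrone with an alkene.

Both reactions start from the same diene, the pyrone `O=c1[cH:5][cH:8][cH:7][cH:3]o1`: a six-membered ring of one oxygen and five carbons, with a carbonyl carbon next to the ring oxygen. C3 is the ring carbon bonded to the ring oxygen, C5 is the ring carbon bonded to the carbonyl carbon, and C7 and C8 lie between them. Both alkenes are drawn trans, with the double bond between C2 and C4, and both carry a methyl group on C4. In both reactions two bonds form, C5-C2 and C3-C4, and no bond breaks outright. C2-C4 drops to a single bond. C7-C3 and C5-C8 each drop to a single bond, and C8-C7 rises to a double bond. The one group that changes sits on C2: the methyl member has a methyl group there, and the trifluoromethyl member has a trifluoromethyl group. C2 gains a bond, so the changed group stands directly on a reacting atom. The products are bridged bicyclic lactones. A new six-membered ring runs through C3, C4, C2, C5, C8 and C7, and the ester group of the old ring spans C3 and C5 as a bridge.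

All barriers here are electronic energies in the gas phase; two barriers that lie 1.0 kcal/mol or less apart count as too close to call; each structure is the one optimised at B3LYP-D3(BJ)/def2-SVP, whatever the level of its energy; for either member a barrier is the height above the separated molecules. At B3LYP-D3(BJ)/def2-SVP one finds a barrier of 17.9 kcal/mol for the methyl member and of 16.7 kcal/mol for the trifluoromethyl member; the trifluoromethyl member's is the lower by 1.2 kcal/mol. The barriers at ωB97M-V/def2-TZVP are 21.8 kcal/mol for the methyl member and 21.7 kcal/mol for the trifluoromethyl member; the gap, 0.1 kcal/mol, is too close to call. The change from B3LYP-D3(BJ)/def2-SVP to ωB97M-V/def2-TZVP moves the methyl member's barrier by +3.9 kcal/mol and the trifluoromethyl member's by +5.0 kcal/mol; the trifluoromethyl member's barrier less the methyl member's makes a gap of -1.2 kcal/mol before the change and of -0.1 kcal/mol after, a move of 1.1 kcal/mol. Over 178 counted pairs, made of 125 reactions of this class, barriers move by 4.4 kcal/mol in the median, gaps by 0.5 kcal/mol, each taken without its sign; in eight of ten pairs the gap moves by 1.1 kcal/mol at most; among the 128 pairs with a called gap at B3LYP-D3(BJ)/def2-SVP the order is the same at ωB97M-V/def2-TZVP for 114, the other way round for 1 and too close to call for 13; this pair is among those counted. Where a further pair of the class comes in, take the gap at B3LYP-D3(BJ)/def2-SVP as the estimate of the gap at ωB97M-V/def2-TZVP, usually to within 1.1 kcal/mol; against a gap's 0.5 kcal/mol, a barrier's own median move is 4.4 kcal/mol: twice as much or more; these numbers are on the change of level alone, not on how true either level is. Here the gap moves by 1.1 kcal/mol, which is within the allowance of 1.1 kcal/mol; the order of the two is called at B3LYP-D3(BJ)/def2-SVP and too close to call at ωB97M-V/def2-TZVP.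

How often such an estimate holds was counted on some computed cases of the class; for further cases it may hold less often.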